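`Fc1cccc(/[CH:5]=[CH:4]\[CH2:8][O:2][CH:6]=[CH2:9])c1`

The bond to be made is C9-C5 and the bond to be broken is O2-C8, in the step that turns `[CH2:9]=[CH:6][O:2][CH2:8]/[CH:4]=[CH:5]\c1cccc(F)c1` into `[CH2:8]=[CH:4][C@@H:5]([CH2:9][CH:6]=[O:2])c1cccc(F)c1`. The reactant is an open-chain ether. Its oxygen, O2, is bonded on one side to C6, the inner carbon of a vinyl group whose terminal methylene carbon is C9, and on the other side to the methylene carbon C8. C8 is attached to C4, and C4 is joined by a double bond to C5. C4 and C5 each carry one hydrogen, and C5 also carries a phenyl ring with a fluorine meta to the point of attachment. The alkene between C4 and C5 is drawn as the Z isomer, with the ring and C8 on the same side. C9 and C5 are the two ends of a chain of six atoms, running C9, C6, O2, C8, C4, C5, and in the transition state these reacting atoms form a ring of six atoms in the shape of a chair. Around that ring, C6-O2 rises to a double bond, C8-C4 rises to a double bond, C9-C6 drops to a single bond and C4-C5 drops to a single bond. The product is an open-chain aldehyde. O2 is now the carbonyl oxygen on C6, and the methylene carbon C9 links this aldehyde carbon to C5. C8, which held the oxygen in the reactant, is now the terminal methylene carbon of a vinyl group whose inner carbon is C4. The fluorine-bearing ring stands on C5 in both structures. In the product, C5 holds four different groups: a hydrogen, that ring, the vinyl group and the methylene carbon C9. It is a stereocentre, drawn with one configuration.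
A card of this reaction's class is counted over 51 reactions that we have computed ourselves, each with a path that joins its two ends; each is, as drawn, a Claisen-type [3,3]-sigmatropic rearrangement of an allyl vinyl or allyl aryl ether, sulfide or amine; all of them are computed here along the path that passes through a chair-shaped saddle point, start from a 6-substituted allyl vinyl ether, and vary in the (Z) group on the end carbon of the allyl part. A barrier counts from the minimum at the reactant end of the path; all energies are electronic, at ωB97M-V/def2-TZVP//B3LYP-D3(BJ)/def2-SVP in the gas phase. From 31.1 kcal/mol to 34.0 kcal/mol run the middle eight tenths of the card's barriers; the median of all is 32.1 kcal/mol. How far such an estimate carries, the members show: left out in turn and given the median of the others, they are missed by 1.0 kcal/mol on the mean; for 96% of them the estimate lies within two kcal/mol. For this reaction the estimate, the median of the other members, is 32.1 kcal/mol. The barrier from the calculation itself is 34.0 kcal/mol. This barrier lies at the upper edge of the span in which eight of ten of the card's barriers lie. The estimate came out 1.9 kcal/mol too low, a miss larger than the card's mean error of 1.0 kcal/mol. At the saddle point, C9-C5 measures 2.35 Å to 2.44 Å in eight of ten of the card's reactions, 2.40 Å by the card's estimate and 2.41 Å in the calculation; O2-C8 measures 1.90 Å to 2.01 Å in eight of ten of the card's reactions, 1.96 Å by the card's estimate and 1.97 Å in the calculation. As judged by how far its bonds have changed, the saddle point is central.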